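The rings of `c1(NC([N:2]2[CH2:3][CH2:4][N:1]([CH2:7][CH2:8]2)[CH:5]=[O:6])=O)sc2c(CCN(C(=O)C)C2)c1C(=O)OCC` are a thiophene, a saturated nitrogen ring fused to it along a shared carbon-carbon edge, and a separate piperazine joined to the thiophene through a urea link. The nitrogen of the fused ring carries an acetyl group, and the thiophene carries an ethyl ester beside the urea.

The step is a piperazine ring passing out of its chair.

The moving part is C3-C4-N1-C7-C8-N2, the whole piperazine ring. N2 sits on the urea carbonyl, and N1, across the ring, bears the formyl group C5=O6.

The origin of both geometries and energies is the neural network potential OrbMol v2.

The drawing leaves several questions open. Which shapes bound the step? Does N2 stay pyramidal as the ring folds? Does N1 stay flat, and does the formyl group keep its place in the plane about N1?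

A chair stands at the start and a boat-like form at the end. The angle sum at N2 is about 355° in the chair, 360° at the saddle point and about 360° in the boat-like form. At the transition state the sum of the three bond angles at N1 comes to 358°; it is about 360° in the chair and about 360° in the boat-like form. At the saddle point the departure from flat about N1-C5 comes to about 10°.

The potential approximates ωB97M-V with def2-TZVPD.

The energy profile of the ring motion remains to be stated.

Counting starts at the starting minimum, in gas-phase electronic energy.

The ring crosses a barrier of 6.5 kcal/mol.

A single starting conformer lies behind the barrier.

The step ends 3.0 kcal/mol above its start, and the boat-like form faces a return barrier of 3.5 kcal/mol.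

The step stops before the other chair, which was not computed.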